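`O=[S@@:2]1[CH2:5][CH:4]=[CH:8][CH2:7][O:9]1>>O=[S:2]=[O:9].[CH2:5]=[CH:4][CH:8]=[CH2:7]`

`O=[S@@:2]1[CH2:5][C:4](c2ccccc2F)=[CH:8][CH2:7][O:9]1>>O=[S:2]=[O:9].Fc1ccccc1[C:4](=[CH2:5])[CH:8]=[CH2:7]`

Each of the two reactions drawn here, read from left to right, is a retro-hetero-Diels-Alder loss of sulfur dioxide from a sultine to a diene.

The single change between the two structures stands on C4: the hydrogen member carries a hydrogen atom there, and the 2-fluorophenyl member carries a 2-fluorophenyl group, a phenyl ring with fluorine on the carbon next to the point of attachment. Apart from this group, the two reactants are drawn alike. Each is a six-membered ring running S2, C5, C4, C8, C7, O9 and back to S2. Sulfur S2 bears a doubly bonded oxygen outside the ring and is bonded to C5 and to O9. C5 and C7 are methylene carbons, and C4-C8 is the double bond of the ring. In both reactions, C5-S2 and C7-O9 break. C5-C4 and C8-C7 rise to double bonds, C4-C8 drops to a single bond, and O9-S2 rises to a double bond. C4 is an end of neither breaking bond; it stands next to C5, an end of C5-S2. The products are sulfur dioxide and a diene with the carbon chain C5, C4, C8, C7. That diene is butadiene for the hydrogen member, and butadiene bearing the 2-fluorophenyl group on C4 for the 2-fluorophenyl member.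

Both members' barriers are counted from the reactant at its lowest located minimum; the barriers are told in electronic energy, all of them at B3LYP-D3(BJ)/def2-SVP; gaps of 1.0 kcal/mol or less are left uncalled; both media are asked on one set of geometries, optimised in the gas phase. The hydrogen member's barrier stands at 21.5 kcal/mol and the 2-fluorophenyl member's at 19.8 kcal/mol in the gas phase; the gap is 1.7 kcal/mol, and the lower barrier is the 2-fluorophenyl member's. The hydrogen member comes to a barrier of 21.4 kcal/mol in a conductor-like polarizable continuum model of toluene, the 2-fluorophenyl member to one of 19.5 kcal/mol: the two lie 1.9 kcal/mol apart, and the 2-fluorophenyl member has the lower barrier. From the gas phase to the conductor-like model of toluene the hydrogen member's barrier moves by -0.1 kcal/mol and the 2-fluorophenyl member's by -0.3 kcal/mol; taken as the 2-fluorophenyl member's barrier less the hydrogen member's, the gap is -1.7 kcal/mol in the gas phase and -1.9 kcal/mol in the conductor-like model of toluene, a move of 0.2 kcal/mol. With 240 pairs of 221 reactions of this class counted, a gap moves by 0.2 kcal/mol in the median where a barrier moves by 0.3 kcal/mol (sizes alone), and by 0.4 kcal/mol or less in eight pairs of ten; of the 117 pairs whose gap is called in the gas phase, the order is kept in the conductor-like model of toluene by 112, turned round by none and too close to call for 5; the count holds this pair too. For a further pair of this class, take the gap in the gas phase as the estimate of the gap in the conductor-like model of toluene, usually to within 0.4 kcal/mol; a barrier by itself moves by 0.3 kcal/mol in the median, more than a gap (0.2 kcal/mol) but less than twice as far; how true the continuum model is lies outside these numbers. This pair's gap moves by 0.2 kcal/mol, within the 0.4 kcal/mol that eight of ten keep; the 2-fluorophenyl member has the lower barrier in the gas phase and in the conductor-like model of toluene alike: the order holds.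

How often such an estimate holds was counted on some computed cases of the class; for further cases it may hold less often.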